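`O=C(c1ccccc1)[CH2:6][CH2:7][O:5][CH:4]=[O:8]`

A benzoyl group sits on C6 and the oxygen O5 of a formate sits on C7 in the reaction `O=C(c1ccccc1)[CH2:6][CH2:7][O:5][CH:4]=[O:8]>>[OH:8][CH:4]=[O:5].O=C(c1ccccc1)[CH:6]=[CH2:7]`.

The step drawn here, read from left to right, is an ester pyrolysis (syn elimination of an acid from a carboxylic or carbonic ester).

What does the reactant hold at these atoms? `[O:8]=[CH:4][O:5][CH2:7][CH2:6]C(=O)c1ccccc1` is a formate ester with a two-carbon chain between its two carbonyl groups. C6 is a methylene carbon: it bears H6, a second hydrogen, C7 and the ketone carbon of the benzoyl group. C7 is a methylene carbon too, and it bears two hydrogens, C6 and O5. O5 links C7 to C4, the formyl carbon, and C4 bears one hydrogen and a double bond to O8.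

Which bonds are lost and which one is new? Two bonds break: H6-C6 and C7-O5. One bond forms: H6-O8. H6 therefore leaves carbon for the carbonyl oxygen of the formyl group, and O5 parts from the chain. The phenyl ring and the ketone carbonyl stand outside the list of bonds that change.

Which atoms take part at the saddle point? There the reacting atoms H6, C6, C7, O5, C4 and O8 form a ring of six atoms.

What is new in the products? The step gives two molecules. One is formic acid, `[O:5]=[CH:4][OH:8]`: O5-C4 rises to a double bond, C4-O8 drops to a single bond, and O8 now bears the former H6. The other is phenyl vinyl ketone, `[CH2:7]=[CH:6]C(=O)c1ccccc1`: C6-C7 rises to a double bond, and C7 is now a terminal methylene carbon.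

Electronic energies in the gas phase, barriers from the reactant at its lowest located minimum; both levels on geometries from B3LYP-D3(BJ)/def2-SVP. This step's barrier is 45.9 kcal/mol at M06-2X/def2-TZVP and 44.4 kcal/mol at ωB97M-V/def2-TZVP: it moves by -1.5 kcal/mol. Among the 48 steps of its class computed alike the median move is -2.4 kcal/mol; between -2.8 kcal/mol and -1.7 kcal/mol lie eight of ten: this step lies over the upper end of that span. The barrier at M06-2X/def2-TZVP with the class's median added came within 0.7 kcal/mol of the barrier at ωB97M-V/def2-TZVP in eight of ten or more of these steps: allow for as much on a next step of the class. For this step the sum did not come within the allowance: 43.5 kcal/mol, 0.9 kcal/mol from its barrier at ωB97M-V/def2-TZVP.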